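Which bonds have to be made and which broken in `FC(F)[C:3]#[C:8][CH2:2][O:1][CH:4]=[CH2:7]>>FC(F)[C:3]([CH2:7][CH:4]=[O:1])=[C:8]=[CH2:2]`? There is one bond to make, C7-C3, and one to break, O1-C2. The step drawn here, read from left to right, is a propargyl Claisen-type [3,3]-sigmatropic rearrangement to an allene.

Take the reactant, `[CH2:7]=[CH:4][O:1][CH2:2][C:8]#[C:3]C(F)F`, atom by atom. What is it? An ether: O1 is the oxygen, and it carries two different carbon arms. On one side sits C4, the inner carbon of a vinyl group, with C7 as that group's methylene end. On the other side sits C2, a methylene carbon, and C2 is joined to C8, one carbon of the triple bond C8-C3. What stands at the other end of that triple bond? C3 bears the difluoromethyl group, the one substituent you find on the reacting atoms. And what do the rest carry? C2 and C7 have two hydrogens each, C4 has one, and C8 and O1 have none.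

Now look at the product, `[CH2:2]=[C:8]=[C:3]([CH2:7][CH:4]=[O:1])C(F)F`. What has become of O1? C4-O1 rises to a double bond, so you now have the carbonyl oxygen of an aldehyde, and C4 keeps its one hydrogen. C7-C4 drops to a single bond, and C7 is now a methylene carbon standing between the aldehyde carbon C4 and C3. And the other arm of the old ether? C2-C8 rises to a double bond, and C8-C3 drops to a double bond. You can see the allene there: C2, C8 and C3 make it up, with C8 at its centre and C2 as its methylene end. C3 still bears the difluoromethyl group, and through the new bond C7-C3 it also carries the arm that ends in the aldehyde.

And the shape in between? At the saddle point the reacting atoms form a ring of six atoms, running through C7, C3, C8, C2, O1, C4 and back to C7.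

Energies are electronic, at B3LYP-D3(BJ)/def2-SVP in the gas phase, counted from the minimum at the reactant end of the path; how far a bond has come means the share made of its change in Wiberg bond order between the path's two ends. The barrier comes to 23.7 kcal/mol, the reaction energy to -27.4 kcal/mol. The saddle point has C7-C3 at 1.99 Å (bond order 0.43) and O1-C2 at 1.54 Å (bond order 0.77). 31%: so far, on the mean, the two forming and breaking bonds have come at the saddle point; over 120 steps of the class, computed alike, the median is 38%, and the middle eight tenths run from 32% to 41%: this step lies at the lower edge of that span, within a point of its end. These steps split at their median reaction energy, -24.9 kcal/mol: the more downhill half has its saddle points at a median of 37%, the other half at 40%: in this class the bonds have come less far at the saddle points of the more downhill steps; this step is of the more downhill half. Three classes, computed alike and ordered by their median reaction energies, each with that median and, behind it, the median of how far the bonds have come at its saddle points: a Diels-Alder reaction, 3,848 steps: -34.9 kcal/mol, 35%; this step's class, 120 steps: -24.9 kcal/mol, 38%; a [2+2] cycloreversion of a cyclobutanone to a ketene and an alkene, 32 steps: +22.7 kcal/mol, 52%. In this step's class the bonds have come within 6 points of the class's median in eight of ten or more of the steps: so much to allow for on a next step of the class; less far the more downhill that next step is.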